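In `[H]/N=[C:5](\[O:1]C)[C:4](=C)/[CH:2]=N/[H]>>[H]/N=[CH:2]/[O:1]C.C=[C:4]=[C:5]=N`, C5 carries a methoxy group through O1 and a doubly bonded nitrogen with its hydrogen, C4 carries a methylene end, and C2 carries a hydrogen and a doubly bonded nitrogen with its hydrogen. This step is classed by the bonds that change in it: a carbon-oxygen bond forms, a carbon-carbon bond breaks, a carbon-oxygen bond breaks and a carbon-carbon single bond becomes a double bond; the other members are steps that start from one molecule, taken from two public data sets and computed anew, that share this pattern. Of a structure only the changing bonds, and which of them have an atom in common, decide on membership; 10 non-hydrogen atoms is the largest member's size. The reactant is a single open chain of eight non-hydrogen atoms. C4 is joined by single bonds to both C5 and C2, and by a double bond to the methylene carbon. O1 is bonded to C5 and to the methyl carbon, and the connection from O1 to C2 runs through C5 and C4. In the step, C2-O1 forms and C5-O1 breaks, which places the methoxy group on C2. C4-C2 breaks, dividing the chain into two molecules, and C5-C4 rises to a double bond. In `[H]/N=[CH:2]/[O:1]C`, C2 now bears O1, its hydrogen and its doubly bonded nitrogen. In `C=[C:4]=[C:5]=N`, a cumulated chain, C4 now bears double bonds to the methylene carbon and to C5, and C5 bears double bonds to C4 and to nitrogen. At the saddle point, O1, C2, C4 and C5 form a ring of four atoms. Counted from the minimum at the reactant end of the path: electronic energies, gas phase, geometries from B3LYP-D3(BJ)/def2-SVP throughout. This step's barrier is 81.1 kcal/mol at B3LYP-D3(BJ)/def2-SVP and 83.8 kcal/mol at ωB97M-V/def2-TZVP: it moves by +2.7 kcal/mol. Eight of ten of the 343 steps of its class computed alike show a move between +0.9 kcal/mol and +6.6 kcal/mol, with a median of +3.6 kcal/mol: this step lies inside that span. For a next step of this class computed alike, add the class's median to its barrier at B3LYP-D3(BJ)/def2-SVP and allow 3.0 kcal/mol either way for the barrier at ωB97M-V/def2-TZVP: of the steps counted, eight of ten or more bear that out. Left as it stands, this step's 81.1 kcal/mol at B3LYP-D3(BJ)/def2-SVP lies 2.7 kcal/mol from its barrier at ωB97M-V/def2-TZVP; the sum with the median, 84.7 kcal/mol, is 0.9 kcal/mol off, within the allowance. This step belongs to the 343 steps counted.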